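Start with what sits where in the step as drawn: `CO[C:2](=O)[C@:3]1(C)[CH:7]=[CH:8][CH:9]=[C:5]1C(F)F>>CO[C:2](=O)[C@H:7]1[C:3](C)=[C:5](C(F)F)[CH:9]=[CH:8]1`. The step drawn here, read from left to right, is a [1,5]-sigmatropic shift of an acyl group around a cyclopentadiene ring. The reactant `CO[C:2](=O)[C@:3]1(C)[CH:7]=[CH:8][CH:9]=[C:5]1C(F)F` has a ring of five carbons, C3, C7, C8, C9 and C5. C3 is the saturated ring carbon and a stereocentre as drawn. It carries a methyl group and a methyl ester, and the ester is attached through its carbonyl carbon C2. C2 has a double bond to one oxygen and a single bond to the methoxy oxygen, and neither of these takes part in the change. C3 has two neighbours in the ring. C5 bears a difluoromethyl group and no hydrogen, and it has a double bond to C9. C7 bears one hydrogen and has a double bond to C8. C8 and C9 each bear one hydrogen, and a single bond joins them.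

The ester carbon C2 is the atom that changes partners, and the two ring carbons involved are neighbours. C2-C7 forms, at the neighbour with the hydrogen, and C2-C3 breaks in the same step. The ring keeps its five carbons, and its double bonds change places. C3-C5 rises to a double bond and C8-C9 rises to a double bond, while C7-C8 drops to a single bond and C9-C5 drops to a single bond. The product `CO[C:2](=O)[C@@H:7]1[CH:8]=[CH:9][C:5](C(F)F)=[C:3]1C` is a cyclopentadiene again, and its saturated ring carbon is now C7, a new stereocentre that bears the ester and a hydrogen. C3 now bears the methyl group on a ring double bond shared with the difluoromethyl carbon C5.

Counted from the reactant at its lowest located minimum; in this class one molecule passes through the saddle point; all at B3LYP-D3(BJ)/def2-SVP in the gas phase, the geometries and harmonic frequencies too. Zero-point energy is what a molecule's vibrations keep at absolute zero; a barrier takes in its change from starting point to saddle point. A correction of -1.4 kcal/mol leads from 29.6 kcal/mol in electronic energy to 28.2 kcal/mol with zero-point energy. Four in five of 145 counted reactions of the class show a correction from -1.5 kcal/mol to -0.8 kcal/mol, median -1.0 kcal/mol. Among these reactions a correction of -1.0 kcal/mol brought the electronic barrier to the one with zero-point energy, within a margin of 0.5 kcal/mol, in at least four cases in five. For this reaction the median correction gives 28.6 kcal/mol, the computed barrier 28.2 kcal/mol: a gap of 0.4 kcal/mol, inside the margin.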